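Two bonds have to be made in `CC[C:2]#[N+:5][CH2-:9].C/[CH:1]=[CH:7]\CC#N>>CC[C:2]1=[N:5][CH2:9][C@@H:1](C)[C@H:7]1CC#N`: C2-C7 and C9-C1. The drawing shows no bond marked to break, C7-C1 drops to a single bond, and C2-N5 drops from a triple to a double bond. As drawn, from left to right, this step is a 1,3-dipolar cycloaddition of a nitrile ylide to an alkene. Partner A is `[CH2-:9][N+:5]#[C:2]CC`, which bears C2, N5 and C9, and partner B is `C/[CH:1]=[CH:7]\CC#N`, which bears C1 and C7.

What sits on the reacting atoms? In partner A, C2 carries an ethyl group, N5 bears the formal positive charge, and C9 is a methylene end with the formal negative charge. In partner B, C1 carries a methyl group, and C7 carries a methylene group that bears the cyano group. The two ends of the double bond thus carry different groups. The product, `CCC1=NC[C@@H](C)[C@H]1CC#N`, holds a five-membered ring.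

What has to be known now? How far has each new bond come at the saddle point, and where on the path does that point lie? The saddle point, with a single imaginary frequency of 338i cm-1, has 2.43 Å for C2-C7 and 2.45 Å for C9-C1 at the transition state. The path ends with C2-C7 measuring 1.53 Å at the product end of the path and C9-C1 measuring 1.55 Å.

Distances say where the atoms stand and leave open how much bonding has developed. For that measure, by bond order is meant the Wiberg bond order in the IAO basis, by charge the IAO charge, at B3LYP-D3(BJ)/def2-SVP. The calculation finds a C2-C7 bond order of 0.23 at the transition state and a C9-C1 bond order of 0.26. Inside the partners, the same structure has a C7-C1 bond order of 1.64 and a C9-N5 bond order of 1.43. Put as progress, C2-C7 has made 24% of its change in bond order, and C9-C1 has made 26% of its change in bond order. Is either new bond out in front? At the transition state, C9-C1 and C2-C7 are about equally far along, and the structure has a synchronicity of 0.96 at the transition state. Where does it lie between the two ends? The transition state is early, and the path has a single stage.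

Energies are needed for the remaining questions, and energies are given in electronic energy at ωB97M-V/def2-TZVP//B3LYP-D3(BJ)/def2-SVP in the gas phase and a barrier is counted from the complex of the two partners, unless something else is named. Which partner gives electrons? On the orbitals, the gap from the HOMO of partner A to the LUMO of partner B at B3LYP-D3(BJ)/def2-SVP, 5.1 eV, is smaller than the gap from the HOMO of partner B to the LUMO of partner A at B3LYP-D3(BJ)/def2-SVP, 7.3 eV. In the computed structure, partner A has given up 0.13 e of charge at the transition state, and partner B has taken up 0.13 e of charge at the transition state.

What does it cost to bend each partner into shape? The electronic distortion energy of partner A at B3LYP-D3(BJ)/def2-SVP in the gas phase, 11.7 kcal/mol, is larger than that of partner B, 5.9 kcal/mol. On the other side of the ledger stands an electronic interaction energy of -16.5 kcal/mol between the two distorted partners at the transition state at B3LYP-D3(BJ)/def2-SVP in the gas phase.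

How high is the step itself? The calculation puts it at a barrier of 10.5 kcal/mol in electronic energy above the complex of the two partners at ωB97M-V/def2-TZVP//B3LYP-D3(BJ)/def2-SVP in the gas phase. And where does the step end? It closes with a reaction energy that comes to -72.0 kcal/mol in electronic energy between the minima at the two ends of the path at ωB97M-V/def2-TZVP//B3LYP-D3(BJ)/def2-SVP in the gas phase.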